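The question set is to follow the step `Fc1ccc([N:4]=[N+:7]=[N-:6])cc1.C[C:8]([N+](=O)[O-])=[CH2:3]>>C[C@:8]1([N+](=O)[O-])[N:4](c2ccc(F)cc2)[N:7]=[N:6][CH2:3]1` along its path from the reactant end to the product end, and to say where its transition state lies and how high its barrier is.

In the azide `Fc1ccc([N:4]=[N+:7]=[N-:6])cc1`, N4 is the nitrogen that bears the aryl ring, and that ring carries a fluorine atom para to N4. N7 stands in the middle of the nitrogen chain with the formal positive charge, and N6 is the terminal nitrogen with the formal negative charge. In the alkene `C[C:8]([N+](=O)[O-])=[CH2:3]`, C8 bears a nitro group and a methyl group, and C3 is a methylene end.

The drawn product `C[C@:8]1([N+](=O)[O-])[N:4](c2ccc(F)cc2)[N:7]=[N:6][CH2:3]1` has a five-membered ring. Its ring atoms are N4, N7, N6, C3 and C8. In it C8 carries the nitro group and the methyl group, and N4 carries the aryl ring. Two bonds form, N4-C8 and N6-C3. Each end of the nitrogen chain is joined to one carbon of the drawn double bond: N4 to the substituted carbon C8, N6 to the methylene carbon C3. C8-C3 drops to a single bond. N4-N7 drops to a single bond as well.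

As drawn, from left to right, this step is a 1,3-dipolar cycloaddition of an azide to an alkene. Along the path the bonds change in one stage.

To follow the path, energies and bond orders are needed. Energies are given in electronic energy at B3LYP-D3(BJ)/def2-SVP in the gas phase, unless something else is named, and a barrier is counted from the complex of the two partners. Likewise, by bond order is meant the Wiberg bond order in the IAO basis, by charge the IAO charge.

Where does the transition state lie? The transition state comes at 43% of the stretch of the path in which the bonds change.

How far have the bond changes come there? Judged by how far the bond changes have come at the transition state, 36% on average (under 40% early, over 60% late), the transition state is early; the per cent of the stretch says where it lies on the way, which is another measure.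

The atoms to look at are N4 and C8, and N6 and C3: 43% into the stretch of the path in which the bonds change, the electronic energy at B3LYP-D3(BJ)/def2-SVP in the gas phase stands at 18.0 kcal/mol above the complex of the two partners; N4-C8 is 2.20 Å long (bond order 0.28), N6-C3 is 2.00 Å long (0.45).

How high is the barrier? The calculation gives a barrier of 18.0 kcal/mol in electronic energy above the complex of the two partners at B3LYP-D3(BJ)/def2-SVP in the gas phase. Beside it stands a barrier of 22.7 kcal/mol in electronic energy above the complex of the two partners at ωB97M-V/def2-TZVP//B3LYP-D3(BJ)/def2-SVP in the gas phase.

Then the bonds to look at are again N4-C8 and N6-C3: 74% into the stretch of the path in which the bonds change, the electronic energy at B3LYP-D3(BJ)/def2-SVP in the gas phase stands at 5.3 kcal/mol above the complex of the two partners; N4-C8 is 1.91 Å long (bond order 0.62), N6-C3 is 1.60 Å long (0.88).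

At 74% of that stretch the path is not yet at its end: the energy there lies 24.4 kcal/mol above the minimum at the product end of the path. The calculation has a reaction energy in electronic energy between the minima at the two ends of the path at B3LYP-D3(BJ)/def2-SVP in the gas phase that comes to -19.1 kcal/mol.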